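Two bonds have to be broken in `O=[C:7]1[CH2:3][CH:8]=[C:5](c2ccccc2Cl)[CH2:9][O:4]1>>O=[C:7]=[O:4].Clc1ccccc1[C:5]([CH:8]=[CH2:3])=[CH2:9]`: C3-C7 and C9-O4, and no pair of atoms that is unbonded in the reactant becomes bonded. As drawn, from left to right, this step is a retro-hetero-Diels-Alder loss of carbon dioxide from a 3,6-dihydro-2-pyranone to a diene. The reactant `O=[C:7]1[CH2:3][CH:8]=[C:5](c2ccccc2Cl)[CH2:9][O:4]1` is a six-membered ring made of C7, C3, C8, C5, C9 and O4. C7 is the carbonyl carbon: it carries an exocyclic oxygen and is bonded to the ring oxygen O4 and to the methylene carbon C3. C3 links C7 to C8, a ring carbon that bears one hydrogen. C8 is doubly bonded to C5, and C5 bears an ortho-chlorophenyl group, with the chlorine on the phenyl carbon next to the one bonded to C5. C9 is a second methylene carbon, linking C5 to O4. All six bonds of this ring change in the step. The breaking of C3-C7 and C9-O4 opens the ring and separates C7 and O4 from the other four ring atoms. O4-C7 rises to a double bond, and C7 in `O=C=O` bears two doubly bonded oxygens. In the open chain `[CH2:3]=[CH:8][C:5](=[CH2:9])c1ccccc1Cl`, C3-C8 rises to a double bond, C5-C9 rises to a double bond, and C8-C5 drops to a single bond. C3 and C9 are now methylene ends, C8 bears one hydrogen, and C5 bears the ortho-chlorophenyl group. Both barriers are electronic energies in the gas phase, counted from the reactant at its lowest located minimum, on geometries from B3LYP-D3(BJ)/def2-SVP. -3.2 kcal/mol: by so much this step's barrier moves from B3LYP-D3(BJ)/def2-SVP, 41.0 kcal/mol, to B3LYP-D3(BJ)/def2-TZVP, 37.8 kcal/mol. Over 476 steps of the class, computed alike, that change has a median of -2.9 kcal/mol; its middle eight tenths run from -3.5 kcal/mol to -2.3 kcal/mol: this step lies inside that span. In eight of ten or more of these steps the class's median, added to the barrier at B3LYP-D3(BJ)/def2-SVP, gave the barrier at B3LYP-D3(BJ)/def2-TZVP to within 0.6 kcal/mol: on a next step of the class computed alike allow for that much. This step's own sum, 38.1 kcal/mol, misses its barrier at B3LYP-D3(BJ)/def2-TZVP by 0.3 kcal/mol: within the allowance.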